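`N/[C:4](=[N:6]/[H])[CH2:1][CH:3]=[O:2]`

Student: If I quote a barrier for this fragmentation, how far does the number depend on the level named beside it?

Tutor: Begin with the ring of six atoms in which the bonds change at the saddle point: H6, O2, C3, C1, C4 and N6. Read them off the labelled reactant `N/[C:4](=[N:6]/[H])[CH2:1][CH:3]=[O:2]`. The imine nitrogen N6 carries H6 and is double-bonded to C4. C4 holds the methylene carbon C1, C1 holds the aldehyde carbon C3, and C3 ends in O2. Go round that chain. O2-H6 forms. N6-H6 breaks. C1-C4 breaks, and that cut divides the molecule into two. C4-N6 rises to a triple bond, C1-C3 rises to a double bond, and C3-O2 drops to a single bond. What leaves is the enol `C=CO` and the nitrile `[N:6]#[C:4]N`, which keeps the amino group on C4.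

The saddle point and the minima on both sides of it were optimised at B3LYP-D3(BJ)/def2-SVP; every other level is a single point on those structures. Before any energy, the convention: barriers are counted from the minimum at the reactant end of the path; unless something else is named they are given in electronic energy, in the gas phase, at B3LYP-D3(BJ)/def2-SVP.

Now your question splits into three. What does leaving out the dispersion term do to the barrier? What does going to each of the two levels with the other basis set do?

Take the shifts in that order. In electronic energy in the gas phase, the change from B3LYP-D3(BJ)/def2-SVP to B3LYP/def2-SVP//B3LYP-D3(BJ)/def2-SVP moves the barrier, counted from the minimum at the reactant end of the path, by 0.4 kcal/mol, which counts as about the same. For the next level, in electronic energy in the gas phase, the change from B3LYP-D3(BJ)/def2-SVP to M06-2X/def2-TZVP//B3LYP-D3(BJ)/def2-SVP raises the barrier, counted from the minimum at the reactant end of the path, by 2.4 kcal/mol. For the last of them, in electronic energy in the gas phase, the change from B3LYP-D3(BJ)/def2-SVP to ωB97M-V/def2-TZVP//B3LYP-D3(BJ)/def2-SVP raises the barrier, counted from the minimum at the reactant end of the path, by 5.4 kcal/mol.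

How high, then, are the barriers themselves? Starting from the geometry's own level, the computed value is a barrier in electronic energy above the minimum at the reactant end of the path at B3LYP-D3(BJ)/def2-SVP in the gas phase that comes to 40.4 kcal/mol. In the same order of levels as the shifts, the single points come next. Next stands a barrier in electronic energy above the minimum at the reactant end of the path at B3LYP/def2-SVP//B3LYP-D3(BJ)/def2-SVP in the gas phase that comes to 40.7 kcal/mol. The third entry is a barrier in electronic energy above the minimum at the reactant end of the path at M06-2X/def2-TZVP//B3LYP-D3(BJ)/def2-SVP in the gas phase that comes to 42.7 kcal/mol. The fourth is a barrier in electronic energy above the minimum at the reactant end of the path at ωB97M-V/def2-TZVP//B3LYP-D3(BJ)/def2-SVP in the gas phase that comes to 45.8 kcal/mol.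

And the energy of the step from one end of the path to the other? For the geometry's own level the calculation finds a reaction energy of 20.9 kcal/mol in electronic energy between the minima at the two ends of the path at B3LYP-D3(BJ)/def2-SVP in the gas phase. Then comes a reaction energy of 20.2 kcal/mol in electronic energy between the minima at the two ends of the path at B3LYP/def2-SVP//B3LYP-D3(BJ)/def2-SVP in the gas phase. After it stands a reaction energy of 17.1 kcal/mol in electronic energy between the minima at the two ends of the path at M06-2X/def2-TZVP//B3LYP-D3(BJ)/def2-SVP in the gas phase. The list closes with a reaction energy of 20.1 kcal/mol in electronic energy between the minima at the two ends of the path at ωB97M-V/def2-TZVP//B3LYP-D3(BJ)/def2-SVP in the gas phase.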